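`C/[N+:3]([O-:7])=[CH:6]/c1ccc(F)cc1.[CH2:4]=[CH2:9]>>C[N:3]1[O:7][CH2:9][CH2:4][C@H:6]1c1ccc(F)cc1`

`C/[CH:6]=[N+:3](/C)[O-:7].[CH2:4]=[CH2:9]>>C[C@H:6]1[N:3](C)[O:7][CH2:9][CH2:4]1`

The two reactions drawn here belong to one class: read from left to right, each is a 1,3-dipolar cycloaddition of a nitrone to an alkene.

Same in the 4-fluorophenyl member and the methyl member: ethene is the partner, and the nitrone core is the chain C6, N3, O7. N3 carries a methyl group and a formal positive charge, O7 carries a formal negative charge, and C6-N3 is drawn as a double bond. C6 has one hydrogen. Ethene brings C4 and C9, joined by a double bond. Two new bonds form in each reaction: C6-C4 and O7-C9. No bond breaks in the drawing. C6-N3 drops to a single bond, and C4-C9 drops to a single bond. The one change sits on C6: the 4-fluorophenyl member has a benzene ring there, with fluorine para to the point of attachment, and the methyl member has a methyl group. The varied group therefore stands directly on a reacting atom, one end of the new C6-C4 bond. Each product is a neutral saturated ring of five atoms, running N3, O7, C9, C4, C6 and back to N3. In the ring, N3 keeps its methyl group and C6 keeps the varied group.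

No structure is optimised anew for either level: the geometries are those of B3LYP-D3(BJ)/def2-SVP; two barriers that lie 1.0 kcal/mol or less apart count as too close to call; the numbers compared are electronic energies in the gas phase; a barrier means, for both members, the height above the separated molecules.

For the 4-fluorophenyl member the barrier at B3LYP-D3(BJ)/def2-SVP is 11.2 kcal/mol, for the methyl member it is 9.3 kcal/mol, a gap of 1.9 kcal/mol with the methyl member as the lower.

The 4-fluorophenyl member comes to a barrier of 15.9 kcal/mol at B3LYP-D3(BJ)/def2-TZVP, the methyl member to one of 14.0 kcal/mol; the gap is 1.9 kcal/mol, and the lower barrier is the methyl member's.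

Set against B3LYP-D3(BJ)/def2-SVP, B3LYP-D3(BJ)/def2-TZVP moves the 4-fluorophenyl member's barrier by +4.7 kcal/mol and the methyl member's by +4.7 kcal/mol; the gap, the methyl member's barrier less the 4-fluorophenyl member's, stays at -1.9 kcal/mol: unchanged to the tenth.

Taking the counted pairs of the class together, 211 pairs of 286 reactions, a single barrier moves by a median of 5.3 kcal/mol, the gap of a pair by a median of 0.4 kcal/mol, signs left aside; eight of ten gaps stay within 1.0 kcal/mol; counted over the 136 pairs whose gap is called at B3LYP-D3(BJ)/def2-SVP: the same order at B3LYP-D3(BJ)/def2-TZVP in 117, the other order in 2, too close to call in 17; this pair is one of those counted.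

When a further pair of the class is taken up, the gap at B3LYP-D3(BJ)/def2-SVP carries over to B3LYP-D3(BJ)/def2-TZVP as it is, within 1.0 kcal/mol in eight cases of ten; against a gap's 0.4 kcal/mol, a barrier's own median move is 5.3 kcal/mol: twice as much or more; what is counted is what the change of level does to a pair's gap, not the error of either level.

This pair's own move of the gap, 0.0 kcal/mol, lies within the 1.0 kcal/mol that covers eight cases of ten; the pair's order holds: the methyl member has the lower barrier at B3LYP-D3(BJ)/def2-SVP and at B3LYP-D3(BJ)/def2-TZVP.

How often such an estimate holds was counted on some computed cases of the class; for further cases it may hold less often.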